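In the reactant `O=[C:8]1[CH2:9][CH2:4][C@@H:2]1c1ccccn1`, C8 is the carbonyl carbon of a cyclobutanone, and C2, the ring carbon beside it, carries one hydrogen and a pyridyl group attached through the carbon next to the pyridine nitrogen. C9 and C4 are the two methylene carbons that complete the ring. The step as drawn is `O=[C:8]1[CH2:9][CH2:4][C@@H:2]1c1ccccn1>>O=[C:8]=[CH2:9].c1ccc([CH:2]=[CH2:4])nc1`. As drawn, from left to right, this step is a [2+2] cycloreversion of a cyclobutanone to a ketene and an alkene. Two ring bonds break, C9-C4 and C2-C8. Each fragment takes two ring atoms: C8 and C9 leave as the ketene `[CH2:9]=[C:8]=O`, with the oxygen still on C8, while C2 and C4 leave as the alkene `[CH2:4]=[CH:2]c1ccccn1`, with the pyridine ring still on C2. C9-C8 rises to a double bond, and C4-C2 rises to a double bond. C2, the one stereocentre of the reactant, ends as an alkene carbon.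

How high is the saddle point between the ring and the two fragments? From which minimum is that height counted, and what happens to the number when the level of theory changes? Where does the step end? Throughout, barriers are counted from the reactant at its lowest located minimum; unless something else is named they are given in electronic energy, in the gas phase, at ωB97M-V/def2-TZVP//B3LYP-D3(BJ)/def2-SVP. This saddle point carries a 53.1 kcal/mol barrier in electronic energy above the reactant at its lowest located minimum at ωB97M-V/def2-TZVP//B3LYP-D3(BJ)/def2-SVP in the gas phase. One molecule stands on the left of the arrow, so the count starts from a single species and involves one reactant alone. The path has a starting point of its own, which gives a 53.1 kcal/mol barrier in electronic energy above the minimum at the reactant end of the path at ωB97M-V/def2-TZVP//B3LYP-D3(BJ)/def2-SVP in the gas phase.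

What does the level of theory do to the height? With the saddle point and the minima on both sides kept as optimised at B3LYP-D3(BJ)/def2-SVP, the barrier in electronic energy above the reactant at its lowest located minimum in the gas phase comes to 48.6 kcal/mol at B3LYP-D3(BJ)/def2-SVP, 51.1 kcal/mol at M06-2X/6-311+G(d,p), 54.1 kcal/mol at PBE0-D3(BJ)/def2-SVP, 54.3 kcal/mol at ωB97X-D/6-311+G(d,p) and 53.1 kcal/mol at ωB97M-V/def2-TZVP. Taken one at a time, going from B3LYP-D3(BJ)/def2-SVP to M06-2X/6-311+G(d,p)//B3LYP-D3(BJ)/def2-SVP, in electronic energy in the gas phase, raises the barrier, counted from the reactant at its lowest located minimum, by 2.6 kcal/mol. Likewise, going from B3LYP-D3(BJ)/def2-SVP to PBE0-D3(BJ)/def2-SVP//B3LYP-D3(BJ)/def2-SVP, in electronic energy in the gas phase, raises the barrier, counted from the reactant at its lowest located minimum, by 5.6 kcal/mol. In the same way, going from B3LYP-D3(BJ)/def2-SVP to ωB97X-D/6-311+G(d,p)//B3LYP-D3(BJ)/def2-SVP, in electronic energy in the gas phase, raises the barrier, counted from the reactant at its lowest located minimum, by 5.7 kcal/mol.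

The step has a 19.7 kcal/mol reaction energy in electronic energy between the minima at the two ends of the path at B3LYP-D3(BJ)/def2-SVP in the gas phase. It also has a 21.6 kcal/mol reaction energy in electronic energy between the minima at the two ends of the path at ωB97M-V/def2-TZVP//B3LYP-D3(BJ)/def2-SVP in the gas phase.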